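`C[Si:9](C)(C)[N:3](c1ccc(F)cc1)[CH:1]=[O:5]`

What has to change at Si9, N3, C1 and O5 in the step `C[Si:9](C)(C)[N:3](c1ccc(F)cc1)[CH:1]=[O:5]>>C[Si:9](C)(C)[O:5]/[CH:1]=[N:3]/c1ccc(F)cc1`?

The step drawn here, read from left to right, is a 1,3-shift of a silyl group from nitrogen to oxygen.

The bond to be made is Si9-O5, and the bond to be broken is Si9-N3. N3-C1 rises to a double bond, and C1-O5 drops to a single bond. The reactant is a formamide whose nitrogen carries silicon in place of hydrogen. N3 bears three groups: the trimethylsilyl group through Si9, a para-fluorophenyl ring through one of its ring carbons, and the formyl carbon C1. C1 bears one hydrogen, a single bond to N3 and a double bond to O5. O5 is bonded to C1 alone. The four reacting atoms form an open chain in the reactant, with Si9 and O5 at its two ends and N3 and C1 between them. Si9 bears three methyl groups, and these stay on it through the step, with silicon drawn with four single bonds on both sides of the arrow. The para-fluorophenyl ring stays on N3, and the hydrogen stays on C1. No formal charge is drawn on either side. The step involves one molecule alone, and reactant and product are isomers of each other. The product is a silyl formimidate: O5 now bears Si9 and a single bond to C1, and N3 now bears the ring and a double bond to C1.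

B3LYP-D3(BJ)/def2-SVP, gas phase, for energies, geometries and harmonic frequencies alike; in this class one molecule passes through the saddle point, and both barriers count from the reactant at its lowest located minimum. The energy that vibrations keep at absolute zero, the zero-point energy, differs between starting point and saddle point: that difference is added. The barrier goes from 20.3 kcal/mol in electronic energy to 20.0 kcal/mol with zero-point energy: by -0.3 kcal/mol. 104 reactions counted for the class: a median correction of -0.5 kcal/mol, four in five between -0.8 kcal/mol and -0.3 kcal/mol. A margin of 0.3 kcal/mol around the electronic barrier less 0.5 kcal/mol took in at least four in five of these reactions: keep it for a further reaction. Here: 19.8 kcal/mol with the median correction, 20.0 kcal/mol by the calculation: 0.2 kcal/mol apart, inside the margin.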